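The diene `Br/[CH:7]=[CH:6]/[CH:4]=[CH2:5]` carries a bromine on its terminal carbon C7, while its other terminal carbon, C5, is a bare methylene end. The alkene `CO/[CH:9]=[CH:2]/C#N` carries a methoxy group on C9 and a cyano group on C2. The two molecules can join in two ways, and two bonds form in each. The ortho pairing, written for its endo path as `Br/[CH:7]=[CH:6]/[CH:4]=[CH2:5].CO/[CH:9]=[CH:2]/C#N>>CO[C@@H:9]1[CH2:5][CH:4]=[CH:6][C@@H:7](Br)[C@H:2]1C#N`, forms C5-C9 and C7-C2. The meta pairing, written for its endo path as `Br/[CH:7]=[CH:6]/[CH:4]=[CH2:5].CO/[CH:9]=[CH:2]/C#N>>CO[C@H:9]1[C@H:7](Br)[CH:6]=[CH:4][CH2:5][C@@H:2]1C#N`, forms C5-C2 and C7-C9. In both pairings C4-C6 rises to a double bond, C5-C4 drops to a single bond, C6-C7 drops to a single bond and C9-C2 drops to a single bond. Each product holds a ring of six carbons. The ortho pairing puts the bromine-bearing carbon next to the cyano-bearing carbon, and the meta pairing puts it next to the methoxy-bearing carbon. Each pairing comes as an endo and an exo path, and the products are `CO[C@@H]1CC=C[C@@H](Br)[C@H]1C#N` for endo ortho, `CO[C@H]1CC=C[C@@H](Br)[C@@H]1C#N` for exo ortho, `CO[C@H]1[C@H](Br)C=CC[C@@H]1C#N` for endo meta and `CO[C@H]1[C@@H](Br)C=CC[C@@H]1C#N` for exo meta.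

The forecaster reasoned that the methoxy group would push density toward C2 and that the cyano group would pull it from C9, leaving C9 the most electron-poor carbon. The forecaster argued that the bromine on C7 would withdraw inductively and would leave C5 as the richest end of the diene. The forecaster expected that pairing C5 with C9 and C7 with C2 would give the strong complementarity of the two molecules. It thought that the meta pairing would bring together the poorer ends and would press the bromine-bearing C7 against the methoxy-bearing C9. The forecaster expected that ortho would sit clearly below meta. The forecaster expected that endo would lie below exo in both pairings, with the thin cyano group gaining a little overlap with the diene framework. It judged that this difference would be the smaller one, and that the exo ortho path would still lie below the endo meta path.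

Energies are given in electronic energy at ωB97M-V/def2-TZVP//B3LYP-D3(BJ)/def2-SVP in the gas phase and a barrier is counted from the separated molecules, unless something else is named. On the order of the four paths, the blind forecast that the barriers would rise in the order the endo ortho path, the exo ortho path, the endo meta path and the exo meta path does not hold: in rising order of the barrier in electronic energy above the separated molecules at ωB97M-V/def2-TZVP//B3LYP-D3(BJ)/def2-SVP in the gas phase: the exo meta path, 22.5 kcal/mol; the endo meta path, 24.4 kcal/mol, and the endo ortho path, 24.6 kcal/mol, about the same; the exo ortho path, 25.7 kcal/mol. Between them the four paths show a range of 3.2 kcal/mol between the lowest and the highest value of the barrier in electronic energy above the separated molecules at ωB97M-V/def2-TZVP//B3LYP-D3(BJ)/def2-SVP in the gas phase in the series.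

The transition states come next, and at each one the reacting atoms form a ring of six atoms. For what concerns them, bond orders are Wiberg bond orders in the IAO basis and charges are IAO charges, at B3LYP-D3(BJ)/def2-SVP. Take the ortho pairing, with its new bonds C5-C9 and C7-C2. C5-C9 at the transition state of the endo ortho path, 2.20 Å, and C7-C2, 2.23 Å, are about the same. C5-C9 and C7-C2 are about equally far along at the transition state of the endo ortho path, and the transition state of the endo ortho path is early. For the exo partner, C5-C9 at the transition state of the exo ortho path, 2.06 Å, is shorter than C7-C2, 2.32 Å, and the transition state of the exo ortho path is central. In the meta pairing the new bonds are C5-C2 and C7-C9. C5-C2 at the transition state of the endo meta path, 2.15 Å, is shorter than C7-C9, 2.31 Å, and the transition state of the endo meta path is early. For the exo partner, C5-C2 at the transition state of the exo meta path, 2.19 Å, is shorter than C7-C9, 2.25 Å, and the transition state of the exo meta path is early.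

Now the two meta paths side by side: the barrier in electronic energy above the separated molecules at ωB97M-V/def2-TZVP//B3LYP-D3(BJ)/def2-SVP in the gas phase of the endo meta path lies 1.9 kcal/mol above that of the exo meta path. Between this endo and exo pair, the exo meta path is favoured over the endo meta path, of the paths computed. For the endo ortho path, the barrier in electronic energy above the separated molecules at ωB97M-V/def2-TZVP//B3LYP-D3(BJ)/def2-SVP in the gas phase of the endo ortho path lies 2.1 kcal/mol above that of the exo meta path.

C5 and C7 are the two terminal carbons of the diene, and their charges at the transition states can be set side by side. In rising order of the charge on C5 at the transition state: the endo ortho path, -0.30 e; the exo ortho path, -0.27 e; the endo meta path, -0.23 e, and the exo meta path, -0.23 e, about the same. At the bromine-bearing carbon, in rising order of the charge on C7 at the transition state: the endo meta path, -0.23 e, and the exo meta path, -0.22 e, about the same; the endo ortho path, -0.17 e, and the exo ortho path, -0.17 e, about the same. Does the charge on C7 at the transition state go along with the barrier here?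

Among the four paths, in every pair that differs in both, the lower barrier in electronic energy above the separated molecules at ωB97M-V/def2-TZVP//B3LYP-D3(BJ)/def2-SVP in the gas phase goes with the more negative charge on C7 at the transition state; in two further pairs the barrier differs though that charge does not.

Now the reaction energies. In rising order of the reaction energy in electronic energy between the separate, relaxed molecules of the two sides at ωB97M-V/def2-TZVP//B3LYP-D3(BJ)/def2-SVP in the gas phase: the endo meta path, -41.8 kcal/mol, and the exo meta path, -41.8 kcal/mol, about the same; the endo ortho path, -40.2 kcal/mol, and the exo ortho path, -40.0 kcal/mol, about the same. Does the reaction energy go along with the barrier here?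

Among the four paths, in every pair that differs in both, the lower barrier in electronic energy above the separated molecules at ωB97M-V/def2-TZVP//B3LYP-D3(BJ)/def2-SVP in the gas phase goes with the lower reaction energy between the separate, relaxed molecules of the two sides; in two further pairs the barrier differs though the reaction energy does not.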